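Let us put the step on the board: `FC(F)[C:3]#[C:6][CH2:2][O:7][S:9]c1ccccc1>>FC(F)[C:3](=[C:6]=[CH2:2])[S@@:9](c1ccccc1)=[O:7]`.

We have one bond to make and one to break: C3-S9 forms and C2-O7 breaks. On the left, S9 carries the phenyl ring and O7, O7 sits on the methylene carbon C2, and C2 is joined to C6. C6 is one end of the triple bond, and its other end, C3, bears the difluoromethyl group. On the right, S9 sits on C3 and still holds O7, now drawn doubly bound to it. C6-C2 rises to a double bond, O7-S9 rises to a double bond, and C3-C6, drawn triple on the left, is drawn double on the right. At the transition state the reacting atoms form a ring of five atoms: C3, C6, C2, O7 and S9.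

The step drawn here, read from left to right, is a [2,3]-sigmatropic rearrangement of a propargylic sulfenate to an allenyl sulfoxide.

What do we want to know next? How high does the saddle point stand above the reactant, and what exactly do we mean by that height? One saddle point can be quoted as several different numbers, all of them correct, and each needs its own label on the board. Does the height stay where it is when we keep the geometries and change the method?

We start from one convention: the level is ωB97M-V/def2-TZVP//B3LYP-D3(BJ)/def2-SVP in the gas phase, the energies are given in electronic energy and a barrier is counted from the reactant at its lowest located minimum, unless something else is named. For this saddle point, the calculation gives a 19.1 kcal/mol barrier in electronic energy above the reactant at its lowest located minimum at ωB97M-V/def2-TZVP//B3LYP-D3(BJ)/def2-SVP in the gas phase.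

Now we hold the geometries still and let other methods price the same structures. With the saddle point and the minima on both sides kept as optimised at B3LYP-D3(BJ)/def2-SVP, the barrier in electronic energy above the reactant at its lowest located minimum in the gas phase comes to 19.1 kcal/mol at B3LYP-D3(BJ)/def2-SVP, 18.8 kcal/mol at PBE0-D3(BJ)/def2-SVP, 13.8 kcal/mol at PBE0-D3(BJ)/def2-TZVP, 22.6 kcal/mol at ωB97X-D/6-311+G(d,p) and 19.1 kcal/mol at ωB97M-V/def2-TZVP.

Let us take the entries one at a time, each against the method that made the geometries. For the entry with the same functional family on the small basis, set against B3LYP-D3(BJ)/def2-SVP, PBE0-D3(BJ)/def2-SVP//B3LYP-D3(BJ)/def2-SVP moves the barrier, counted from the reactant at its lowest located minimum, by 0.3 kcal/mol: the two values count as about the same; both barriers are in electronic energy in the gas phase. Moving on to its partner, set against B3LYP-D3(BJ)/def2-SVP, PBE0-D3(BJ)/def2-TZVP//B3LYP-D3(BJ)/def2-SVP lowers the barrier, counted from the reactant at its lowest located minimum, by 5.3 kcal/mol; both barriers are in electronic energy in the gas phase. For the remaining entry on our list, set against B3LYP-D3(BJ)/def2-SVP, ωB97X-D/6-311+G(d,p)//B3LYP-D3(BJ)/def2-SVP raises the barrier, counted from the reactant at its lowest located minimum, by 3.5 kcal/mol; both barriers are in electronic energy in the gas phase.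

Where does the step lead, once S9 sits on C3? We write down a reaction energy of 5.3 kcal/mol in electronic energy between the minima at the two ends of the path at B3LYP-D3(BJ)/def2-SVP in the gas phase. The step ends with a reaction energy of -3.2 kcal/mol in electronic energy between the minima at the two ends of the path at ωB97M-V/def2-TZVP//B3LYP-D3(BJ)/def2-SVP in the gas phase.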